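Faced with `[Cl:4][C:3][Cl:2].CC[C:5]#[C:8]C(=O)N(C)C>>CC[C:5]1=[C:8](C(=O)N(C)C)[C@@:3]1([Cl:4])[Cl:2]`, the forecaster judged C3 to be an electrophilic carbene carbon. As drawn, from left to right, this step is an addition of a singlet carbene to an alkyne (a cyclopropene forms). Partner A is `[Cl:4][C:3][Cl:2]`, which bears Cl2, C3 and Cl4, and partner B is `CC[C:5]#[C:8]C(=O)N(C)C`, which bears C5 and C8. C3 bears Cl2 and Cl4, C5 carries the ethyl group, and C8 carries the dimethylamide group. Bonds C3-C5 and C3-C8 form as drawn. The product is drawn with a three-membered ring that holds both chlorines on one carbon.

The forecaster pictured the empty orbital of the carbene being fed from the pi system of the alkyne. It assumed that the lone pair of the carbene would donate back into the pi-star orbital. The two ends of the triple bond were then weighed against each other. The forecaster reasoned that the ethyl group on C5 would donate electron density. It thought that the amide on C8 would withdraw density and conjugate with the triple bond. That should make the alkyne a poorer donor toward the carbene. C3 would therefore be expected to stand closer to C5 than to C8 at the saddle point.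

The height of the barrier was approached from the nature of the alkyne. The forecaster argued that the pi bond under attack would be stiffer than that of an alkene. It concluded that the barrier should exceed that of a simple alkene. The forecaster assumed that the step would release energy overall, and it inferred that the saddle point should be reached before the ring had much formed. Both forming bonds should then still be long, with the bond to C8 the longer one. The transition state was expected to be early.

Turning to the energies, the level is ωB97M-V/def2-TZVP//B3LYP-D3(BJ)/def2-SVP in the gas phase, the energies are given in electronic energy and a barrier is counted from the separated molecules, unless something else is named. Between the two sides of the step the calculation finds a reaction energy of -69.7 kcal/mol in electronic energy between the separate, relaxed molecules of the two sides at ωB97M-V/def2-TZVP//B3LYP-D3(BJ)/def2-SVP in the gas phase. The saddle point is reached by a barrier that comes to 4.3 kcal/mol in electronic energy above the complex of the two partners at ωB97M-V/def2-TZVP//B3LYP-D3(BJ)/def2-SVP in the gas phase. The same saddle point carries a barrier that comes to -1.2 kcal/mol in electronic energy above the separated molecules at ωB97M-V/def2-TZVP//B3LYP-D3(BJ)/def2-SVP in the gas phase. The blind forecast of 12.0 kcal/mol for the barrier in electronic energy above the separated molecules at ωB97M-V/def2-TZVP//B3LYP-D3(BJ)/def2-SVP in the gas phase came out 13.2 kcal/mol too high. The minus sign means that the saddle point lies below the separated molecules, which first bind to a complex 5.5 kcal/mol below them.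

Reaching that geometry asks each partner to change its shape, and the electronic distortion energy of partner A at B3LYP-D3(BJ)/def2-SVP in the gas phase, 0.3 kcal/mol, is smaller than that of partner B, 2.6 kcal/mol. Against this stands an electronic interaction energy of -9.3 kcal/mol between the two distorted partners at the transition state at B3LYP-D3(BJ)/def2-SVP in the gas phase.

The optimised saddle point has a single imaginary frequency of 244i cm-1. Of the stretching of the two forming bonds in the imaginary mode, C3-C5 makes up 79%. For the ring of the product, the calculation has C3-C5 at 1.46 Å at the product end of the path and C3-C8 at 1.46 Å. The optimised saddle point has C3-C5 at 2.24 Å at the transition state. The forecast of 2.25 Å for C3-C5 came out 0.01 Å too long, which counts as a hit. The remaining forming bond is C3-C8 at 2.60 Å. The forecast of 2.55 Å for C3-C8 came out 0.05 Å too short, which counts as a hit.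

The electronic side of these bonds comes next, and bond orders are Wiberg bond orders in the IAO basis and charges are IAO charges, at B3LYP-D3(BJ)/def2-SVP. The saddle point shows C3-C5 with a bond order of 0.23 at the transition state and C3-C8 with a bond order of 0.19. The bonds already present in the partners stand as C5-C8 with a bond order of 2.50, Cl4-C3 with a bond order of 1.27 and C3-Cl2 with a bond order of 1.18. C3-C5 has covered 20% of the way to its product bond order, and C3-C8 has covered 15% of the way to its product bond order. At the transition state, C3-C5 and C3-C8 are about equally far along, with a synchronicity of 0.87 at the transition state. Along the path the bonds change in one stage. On average the two forming bonds stand at 18% of their change in bond order at the transition state. The blind forecast that the transition state would be early holds: the transition state is early.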